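Groups on or next to the reacting atoms come straight off the drawing: `CC(C)[C:9]([C:3](C)=[O:10])=[C:1]=[O:4].FC(F)(F)[CH:7]=[O:5]>>CC(C)[C:9]1=[C:3](C)[O:10][C@@H:7](C(F)(F)F)[O:5][C:1]1=[O:4]`. The left-hand molecule has a three-carbon core. C9 carries an isopropyl group and is double-bonded to C1, and C1 is double-bonded to O4: that is the ketene end. C9 also carries C3, a carbonyl carbon that bears a methyl group and is double-bonded to O10. The right-hand molecule is trifluoroacetaldehyde: C7 holds one hydrogen and a trifluoromethyl group and is double-bonded to O5. The step drawn here, read from left to right, is a [4+2] cycloaddition of an alpha-oxoketene with a carbonyl compound to a 1,3-dioxin-4-one.

Now the bookkeeping for my notes, atom by atom. The carbonyl oxygen O10 of the ketene and the aldehyde carbon C7 make up one new connection: O10-C7 forms. The ketene carbon C1 and the aldehyde oxygen O5 make up the other: C1-O5 forms. Those are the two bonds that form, and no bond is drawn as breaking. The remaining changes happen inside the existing frameworks. C3-C9 rises to a double bond, which puts the methyl-bearing C3 and the isopropyl-bearing C9 at the two ends of a new carbon-carbon double bond. O10-C3 drops to a single bond. C9-C1 drops to a single bond. C7-O5 drops to a single bond. In the product, O4 is still drawn as a carbonyl oxygen on C1.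

Walking around the product: C1, C9, C3, O10, C7, O5, and back to C1. The product as drawn holds a ring of six atoms. Every atom of both molecules ends up in that product, and nothing is lost. The isopropyl group stays on C9 and the methyl group stays on C3. C7 is a stereocentre in the product, holding its hydrogen, the trifluoromethyl group and the ring oxygens O10 and O5. The open question for this step: what share of the change in O10-C7 and C1-O5 has been made at the saddle point?

Energies are electronic, at B3LYP-D3(BJ)/def2-SVP in the gas phase, counted from the complex of the two partners; how far a bond has come means the share made of its change in Wiberg bond order between the path's two ends. 5.4 kcal/mol up to the saddle point, -29.2 kcal/mol from end to end of the path. At the saddle point O10-C7 measures 1.97 Å (bond order 0.29) and C1-O5 measures 2.15 Å (bond order 0.17). There the two forming bonds have come 22% of their way on the mean; in its class, 91 steps computed alike, the median is 24% and eight of ten lie between 21% and 31%: this step lies at the lower edge of that span, within a point of its end. These steps split at their median reaction energy, -23.1 kcal/mol: the more downhill half has its saddle points at a median of 23%, the other half at 27%: in this class the bonds have come less far at the saddle points of the more downhill steps; this step is of the more downhill half. Three classes computed alike, in the order of their median reaction energies, each with that median and with the median of how far the bonds have come at its saddle points: 133 steps of the kind a reduction of a carbonyl group by a borane (hydride from boron to carbon): -41.1 kcal/mol, 31%; this step's own class, 91 steps: -23.1 kcal/mol, 24%; 75 steps of the kind a 1,3-shift of a silyl group from nitrogen to oxygen: +4.7 kcal/mol, 50%. Within 7 points of the median of this step's class: there lie eight of ten or more of its steps, and so much a next step of the class has to allow for; less far the more downhill that next step is.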